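`[H]/N=[CH:4]\[N:1](N)/[CH:6]=[N:9]/[H]`

Look first at the ring of four reacting atoms at the saddle point, N1, C4, N9 and C6, in the step `[H]/N=[CH:4]\[N:1](N)/[CH:6]=[N:9]/[H]>>[H]/N=[CH:4]\[NH:9]/[CH:6]=[N:1]/N`. What can you read off the two structures? In the reactant, N1 carries an amino group and is bonded to both C4 and C6. C4 has a double bond to a nitrogen bearing hydrogen, and C6 has a double bond to N9, which bears hydrogen too. In the product, C4 is bonded to N9, and the amino group is still on N1. Which bonds change, then? C4-N9 forms and N1-C4 breaks. N1-C6 rises to a double bond, and C6-N9 drops to a single bond.

The saddle point and the minima on both sides were optimised at B3LYP-D3(BJ)/def2-SVP, and each other level you meet here is a single point on those geometries. How high is the barrier to this shift of C4? And how far does that number differ from level to level?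

The level is B3LYP-D3(BJ)/def2-SVP in the gas phase and the energies are given in electronic energy, unless something else is named; a barrier is counted from the minimum at the reactant end of the path. The calculation gives the step a 51.4 kcal/mol barrier in electronic energy above the minimum at the reactant end of the path at B3LYP-D3(BJ)/def2-SVP in the gas phase. Stay with the same basis set, and on those geometries you get a 50.7 kcal/mol barrier in electronic energy above the minimum at the reactant end of the path at B3LYP/def2-SVP//B3LYP-D3(BJ)/def2-SVP in the gas phase. Change both functional and basis set, and on those same geometries you get a 51.0 kcal/mol barrier in electronic energy above the minimum at the reactant end of the path at ωB97M-V/def2-TZVP//B3LYP-D3(BJ)/def2-SVP in the gas phase.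

Now the two ends of the path. What separates the minima? The optimised structures have a 0.1 kcal/mol reaction energy in electronic energy between the minima at the two ends of the path at B3LYP-D3(BJ)/def2-SVP in the gas phase. On those geometries, the same basis set brings a -1.0 kcal/mol reaction energy in electronic energy between the minima at the two ends of the path at B3LYP/def2-SVP//B3LYP-D3(BJ)/def2-SVP in the gas phase. On the same geometries, the remaining level brings a 1.0 kcal/mol reaction energy in electronic energy between the minima at the two ends of the path at ωB97M-V/def2-TZVP//B3LYP-D3(BJ)/def2-SVP in the gas phase.

How large are the shifts in the barrier? Take them in the same order of levels. Set against B3LYP-D3(BJ)/def2-SVP, B3LYP/def2-SVP//B3LYP-D3(BJ)/def2-SVP moves the barrier, counted from the minimum at the reactant end of the path, by 0.8 kcal/mol, which counts as about the same, both in electronic energy in the gas phase. Set against B3LYP-D3(BJ)/def2-SVP, ωB97M-V/def2-TZVP//B3LYP-D3(BJ)/def2-SVP moves the barrier, counted from the minimum at the reactant end of the path, by 0.5 kcal/mol, which counts as about the same, both in electronic energy in the gas phase.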